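A: Start with what the forecaster had to go on. It saw the drawn structures, `[O:2]=[CH:6][O:8][CH:1]1CCC[CH2:9]1` going to `O=CO` and `C1=CCCC1`, the list of bonds that change, the method and the medium. It saw no energy, no length and no bond order.

B: Then read me the structures as drawn.

A: A five-membered carbon ring carries a formate group on C1, attached through O8. O8 is bonded to C6, and C6 carries the carbonyl oxygen O2. The ring neighbour of C1 is C9, which bears H9. In the products the former H9 sits on O2, the ring has a double bond between C9 and C1, and the formate has left as the acid.

B: Bond by bond, please.

A: H9-O2 forms. H9-C9 breaks. C1-O8 breaks. C9-C1 rises to a double bond. Within the formate, O8-C6 rises to a double bond and C6-O2 drops to a single bond. The reacting atoms O2, C6, O8, C1, C9 and H9 close a ring of six atoms at the transition state.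

B: How did the forecaster get from there to a barrier?

A: The forecaster pictured a thermal elimination in which O2 takes H9 while the formate departs. It reasoned that eliminations of this kind need strong heating, so the barrier should lie above those of polar ionic steps. The forecaster thought that the two alkyl neighbours of C1 would steady developing positive character there, and that this should bring the barrier below that of a primary substrate. It expected the carbon ring to add nothing to the cost.

B: And the geometry?

A: The forecaster argued that the departure of oxygen from carbon would run ahead of the hydrogen transfer, so C1-O8 should be stretched strongly. It expected H9 to be partway to O2 but still closer to C9. The forecaster concluded that the transition state should be central.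

B: Good. Now the calculation. Where is H9 at the saddle point?

A: The bond to carbon starts with H9-C9 at 1.10 Å at the reactant end of the path, and the optimised saddle point has H9-C9 at 1.28 Å at the transition state. The forecast of 1.32 Å for H9-C9 was 0.04 Å too long, which counts as a hit.

B: What of the distance to the oxygen that receives it?

A: The same structure shows H9-O2 at 1.35 Å, and the finished acid has H9-O2 at 0.99 Å at the product end of the path.

B: Then the bond to the leaving group.

A: It begins with C1-O8 at 1.46 Å at the reactant end of the path and reaches C1-O8 at 2.11 Å at the transition state. On that carbon-oxygen distance, the forecast of 2.02 Å for C1-O8 was 0.09 Å too short, which counts as a hit.

B: Lengths are one yardstick. How far have the bonds changed electronically?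

A: A definition comes with that question: by bond order is meant the Wiberg bond order in the IAO basis, by charge the IAO charge, at B3LYP-D3(BJ)/def2-SVP. For the two breaking bonds, the bond order of H9-C9 at the transition state, 0.49, is larger than that of C1-O8, 0.29. In terms of progress, H9-C9 has made 50% of its change in bond order at the transition state, and C1-O8 has made 68% of its change in bond order. For the new bond, H9-O2 has made 42% of its change in bond order.

B: And over all three?

A: On average the three forming and breaking bonds stand at 53% of their change in bond order, with a synchronicity of 0.87 at the transition state. The path has a single stage. Regarding the place of the saddle point along the path, the blind forecast that the transition state would be central holds: the saddle point is central.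

B: That leaves the height. State your convention before you quote it.

A: The convention is this: unless something else is named, an energy here is an electronic energy at B3LYP-D3(BJ)/def2-TZVP on geometries from B3LYP-D3(BJ)/def2-SVP in the gas phase, and a barrier is counted from the minimum at the reactant end of the path. The products end with a 4.7 kcal/mol reaction energy in electronic energy between the minima at the two ends of the path at B3LYP-D3(BJ)/def2-TZVP//B3LYP-D3(BJ)/def2-SVP in the gas phase.

B: How high is the climb itself?

A: The computed path has a barrier of 38.0 kcal/mol in electronic energy above the minimum at the reactant end of the path at B3LYP-D3(BJ)/def2-TZVP//B3LYP-D3(BJ)/def2-SVP in the gas phase. The blind forecast of 42.0 kcal/mol for the barrier in electronic energy above the minimum at the reactant end of the path at B3LYP-D3(BJ)/def2-TZVP//B3LYP-D3(BJ)/def2-SVP in the gas phase was 4.0 kcal/mol too high.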